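The reaction as drawn is `Cc1ccc([N:3]=[N+:6]=[N-:2])cc1.O=C1OC(=O)[CH:1]=[CH:4]1>>Cc1ccc([N:3]2[N:6]=[N:2][C@H:1]3C(=O)OC(=O)[C@@H:4]23)cc1`. On the left, N3 carries the aromatic ring with its para methyl group and is bonded to N6, which bears a formal positive charge. N6 is bonded in turn to the terminal N2, which bears a formal negative charge. In the other reactant, C1 and C4 are joined by a double bond inside a five-membered anhydride ring. Each of them holds a hydrogen and sits next to a carbonyl carbon, and those two carbonyl groups are linked through the ring oxygen.

The step drawn here, read from left to right, is a 1,3-dipolar cycloaddition of an azide to an alkene.

The drawing tells which bonds must change. N3-C4 forms and N2-C1 forms, and a new ring closes through N3, N6, N2, C1 and C4. C4-C1 drops to a single bond. N3-N6 drops to a single bond as well, while N6-N2 is drawn double on both sides. In the product, N3 has the aromatic ring, N6 and C4 as its neighbours, and N2 has N6 and C1. C1 and C4 each keep their hydrogen and their carbonyl carbon, and the anhydride ring stays fused to the new ring at these two atoms.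

From here on, unless something else is named, barriers are counted from the complex of the two partners and given in electronic energy, in the gas phase, at B3LYP-D3(BJ)/def2-SVP, and by bond order is meant the Wiberg bond order in the IAO basis. The atoms to look at on the way up are N3 and C4, and with them N2 and C1. At 23% of the stretch of the path in which the bonds change, the electronic energy at B3LYP-D3(BJ)/def2-SVP in the gas phase is 11.7 kcal/mol above the complex of the two partners, with N3-C4 at 2.31 Å (bond order 0.14), N2-C1 at 2.39 Å (0.13).

Where does the transition state lie? 50% of the stretch of the path in which the bonds change lies before the transition state. At the transition state the two forming bonds stand, on average, at 40% of their change in bond order; under 40% counts as early and over 60% as late, so it is central; the per cent of the stretch measures something else, the place on the way.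

How high does that saddle point stand? The calculation places it at a barrier of 17.1 kcal/mol in electronic energy above the complex of the two partners at B3LYP-D3(BJ)/def2-SVP in the gas phase. Beside it stands a barrier of 20.6 kcal/mol in electronic energy above the complex of the two partners at ωB97M-V/def2-TZVP//B3LYP-D3(BJ)/def2-SVP in the gas phase.

Do N3-C4 and N2-C1 change together or one after the other? Along the path N2-C1 and N3-C4 change together. Read bond by bond, N3-C4 is half changed at 58% of the stretch of the path in which the bonds change, and N2-C1 is half changed at 57% of that stretch. Over its full length, the path has a single stage.

On the way down, the atoms to look at are again N3 and C4, and N2 and C1, the ends of the two new bonds. At 96% of the stretch of the path in which the bonds change, the electronic energy at B3LYP-D3(BJ)/def2-SVP in the gas phase is 6.3 kcal/mol below the complex of the two partners, with N3-C4 at 1.57 Å (bond order 0.88), N2-C1 at 1.58 Å (0.91). The point at 96% of that stretch is not the path's end: its energy stands 8.7 kcal/mol above the minimum at the product end of the path. The calculation gives the whole path a -15.0 kcal/mol reaction energy in electronic energy between the minima at the two ends of the path at B3LYP-D3(BJ)/def2-SVP in the gas phase.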